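What does this step do to its bonds, and what barrier does it carry? Read off the structures as drawn, an isopropyl group and a diazo group flank a carbonyl carbon: `C[CH:5](C)[C:7](=O)[CH:8]=[N+:1]=[N-:4]>>C[CH:5](C)[CH:8]=[C:7]=O.[N:1]#[N:4]`. The step drawn here, read from left to right, is a Wolff rearrangement.

The reactant is a single molecule, a diazo ketone. Its carbonyl carbon, C7, bears the oxygen and two carbon neighbours. One neighbour is C5, the central carbon of the isopropyl group, which carries two methyl groups and one hydrogen. The other neighbour is C8, which carries one hydrogen and is joined to N1 by a double bond. N1 bears the formal positive charge and the terminal N4 bears the formal negative charge, with a double bond drawn between them.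

Two bonds break in this step. C8-N1 breaks, and the two nitrogen atoms depart as `[N:1]#[N:4]`. N1-N4 rises to a triple bond, and neither nitrogen bears a formal charge. C5-C7 breaks too, and the isopropyl group is lost from the carbonyl carbon. One bond forms: C5-C8, a new carbon-carbon bond to the atom that held the nitrogen. C7-C8 rises to a double bond. The isopropyl group keeps its two methyl groups and its hydrogen on C5, and the hydrogen on C8 stays in place.

The organic product, `C[CH:5](C)[CH:8]=[C:7]=O`, is a ketene: C7 now bears two double bonds, one to oxygen and one to C8, and C8 bears the isopropyl group and one hydrogen.

Both barriers are electronic energies in the gas phase, counted from the reactant at its lowest located minimum, on geometries from B3LYP-D3(BJ)/def2-SVP. Between M06-2X/def2-TZVP and ωB97M-V/def2-TZVP this step's barrier moves by -3.8 kcal/mol: from 37.7 kcal/mol to 33.9 kcal/mol. The class's own record, 101 steps computed alike: a median move of -4.0 kcal/mol, eight of ten from -4.3 kcal/mol to -3.7 kcal/mol: this step lies inside that span. A next step of this class computed alike: its barrier at M06-2X/def2-TZVP plus the class's median, give or take 0.3 kcal/mol, is what to expect at ωB97M-V/def2-TZVP: it held in eight of ten or more of these steps. This step's own sum, 33.7 kcal/mol, misses its barrier at ωB97M-V/def2-TZVP by 0.2 kcal/mol: within the allowance; with nothing added the two barriers lie 3.8 kcal/mol apart; this step is one of the 101 steps counted.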